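Every bond stays. The atoms keep their partners on both sides of this step, and both ends carry the same drawing: `Clc1c[c:1]([Cl:9])[c:8](-[c:3]2[cH:2]n(Cc3ccccc3)c3[c:7]2[CH2:6]NCC3)[cH:5]c1`.

I read it from the middle. A pyrrole ring carries a benzyl group on its nitrogen. A saturated ring holding an amine nitrogen is fused to that pyrrole. C3 of the pyrrole bonds to C8 of a dichlorophenyl group. C3-C8 is my axis.

The step is a biaryl-type turn through the plane.

I picture the dichlorophenyl group sweeping past the pyrrole, edge by edge. I want figures for that picture.

A neural network potential named OrbMol v2 produced both geometries and energies.

I start with the atoms that meet during the turn. Around C3-C8, C1 bears a chlorine, C5 bears a hydrogen, C7 belongs to a fused ring and C2 bears a hydrogen H6 sits on the ring methylene bonded to C7. In the flat form C7 lines up with C5, and C2 with C1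

The remaining parts stay out of the meeting. The second chlorine sits para to C8, at the far end of the axis, and it spins in place. The benzyl group hangs from the nitrogen, with C2 between it and C3. The amine nitrogen lies beyond the methylene that carries H6.

The drawing leaves several things open. How far do the ring planes stand apart at each point? Does the saddle point reach the flat form? Which contact is tightest on each edge? Does the axis bond stretch on the way through? Does the angle at C8 open? What does the crossing cost, and does the end sit above the start?

I take the shapes first. At the start the twist of one ring against the other is about 45°, at the saddle point 6°, at the end about 55°. The torsion angle C7-C3-C8-C1 is -172° in the transition state. On the edge where C7 faces C5, the closest contact at the transition state is H6···H5 at 1.89 Å. Where C2 passes C1, the nearest approach is H2···Cl9 at 2.44 Å.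

I pause to ask what stands behind these figures.

The potential aims to copy ωB97M-V/def2-TZVPD.

I go back to the axis itself. C3-C8 goes from 1.47 Å through 1.48 Å at the saddle to 1.47 Å. The angle C3-C8-C5 is 119° at all three points.

Now I turn to the energies.

Gas-phase electronic energy is meant, counted from the starting form.

The crossing costs a barrier of 4.3 kcal/mol.

The path started from a single initial conformer.

I also note a barrier of 3.3 kcal/mol for the way back. The step ends 1.0 kcal/mol above its start.

A second flat form, C7 beside C1, was left out.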